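Question: which numbers can be quoted as the barrier for the boat rearrangement of `C/[CH:2]=[CH:6]/[CH2:7][CH2:9]/[CH:1]=[CH:5]/C(F)(F)F` to `C[C@@H:2]([CH:6]=[CH2:7])[C@H:5](C(F)(F)F)[CH:1]=[CH2:9]`, and what separates them?

Read the structures as drawn. C2 bears a methyl group and C5 bears a trifluoromethyl group, and each of these carbons is one end of a double bond in the reactant. Between the two double bonds lie the methylene carbons C7 and C9. In this step C2-C5 forms and C7-C9 breaks. C2-C6 drops to a single bond and C1-C5 drops to a single bond, while C6-C7 rises to a double bond and C9-C1 rises to a double bond. The reacting atoms form a ring of six atoms at the transition state, in the boat shape.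

The forecaster reasoned that the eclipsed allyl halves of a boat should cost energy beyond what a chair costs. It reasoned that the methyl and trifluoromethyl groups, meeting at the new bond, would add to the barrier. For the reaction energy the forecaster argued that two internal double bonds would be exchanged for two terminal ones, and that the product should therefore lie somewhat above the reactant.

A convention comes before any energy: barriers are counted from the reactant at its lowest located minimum; unless something else is named they are given in electronic energy, in the gas phase, at ωB97M-V/def2-TZVP//B3LYP-D3(BJ)/def2-SVP. The saddle point then stands for a barrier of 48.6 kcal/mol in electronic energy above the reactant at its lowest located minimum at ωB97M-V/def2-TZVP//B3LYP-D3(BJ)/def2-SVP in the gas phase. On this height, the blind forecast of 42.0 kcal/mol for the barrier in electronic energy above the reactant at its lowest located minimum at ωB97M-V/def2-TZVP//B3LYP-D3(BJ)/def2-SVP in the gas phase came out 6.6 kcal/mol too low. For the balance between the two sides the calculation finds a 2.4 kcal/mol reaction energy in electronic energy between the separate, relaxed molecules of the two sides at ωB97M-V/def2-TZVP//B3LYP-D3(BJ)/def2-SVP in the gas phase. The blind forecast of 4.0 kcal/mol for the reaction energy in electronic energy between the separate, relaxed molecules of the two sides at ωB97M-V/def2-TZVP//B3LYP-D3(BJ)/def2-SVP in the gas phase came out 1.6 kcal/mol too high, which counts as a hit.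

Now the kind of energy. Zero-point energy is the vibrational energy that a molecule keeps even in its lowest vibrational state. Including it, going from electronic energy to electronic energy with zero-point energy at B3LYP-D3(BJ)/def2-SVP in the gas phase lowers the barrier, counted from the reactant at its lowest located minimum, by 1.5 kcal/mol. One kind onward, going from electronic energy to enthalpy at B3LYP-D3(BJ)/def2-SVP in the gas phase lowers the barrier, counted from the reactant at its lowest located minimum, by 2.0 kcal/mol. The harmonic treatment yields a barrier of 49.3 kcal/mol in free energy (harmonic, 1 atm) above the reactant at its lowest located minimum at ωB97M-V/def2-TZVP//B3LYP-D3(BJ)/def2-SVP in the gas phase. With the low modes handled differently, the result is a barrier of 48.4 kcal/mol in free energy (low modes after Grimme, 1 atm) above the reactant at its lowest located minimum at ωB97M-V/def2-TZVP//B3LYP-D3(BJ)/def2-SVP in the gas phase. The other standard state leaves a barrier of 49.3 kcal/mol in free energy (harmonic, 1 M) above the reactant at its lowest located minimum at ωB97M-V/def2-TZVP//B3LYP-D3(BJ)/def2-SVP in the gas phase.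

As for the starting point of the count, the path's own end offers a barrier of 48.6 kcal/mol in electronic energy above the minimum at the reactant end of the path at ωB97M-V/def2-TZVP//B3LYP-D3(BJ)/def2-SVP in the gas phase.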